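I begin with what is drawn. The starting molecule is `C/[CH:8]=[CH:7]/[CH2:1][O:6]/[CH:3]=[CH:4]\Oc1ccccc1`. A methyl group sits on C8. A phenoxy group sits on C4. C8 is double-bonded to C7, and C7 carries C1. C1 is bonded to O6, and O6 is bonded to C3. C3 is double-bonded to C4. So the six labelled atoms form an open chain from C8 to C4, with O6 inside it. Across the double bond between C7 and C8, the methyl group and C1 stand trans. Across the double bond between C3 and C4, the phenoxy oxygen and O6 stand cis.

The chain ends are C4 and C8. What can they do? The reaction as drawn is `C/[CH:8]=[CH:7]/[CH2:1][O:6]/[CH:3]=[CH:4]\Oc1ccccc1>>C[C@@H:8]([CH:7]=[CH2:1])[C@H:4](Oc1ccccc1)[CH:3]=[O:6]`. I read it bond by bond. C4-C8 forms. O6-C1 breaks. C3-O6 rises to a double bond. C1-C7 rises to a double bond. C4-C3 drops to a single bond. C7-C8 drops to a single bond. C3 ends as an aldehyde carbon, with O6 on it. C4 now carries the phenoxy group and that aldehyde carbon. C8 carries the methyl group and a vinyl group.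

Where is the fork? It lies in the shape of the ring. The same bonds change on both paths. At the transition state the reacting atoms form a ring of six atoms. On one path that ring is a chair, on the other a boat. The chair path leads to `[CH2:1]=[CH:7][C@H:8](C)[C@@H:4]([CH:3]=[O:6])Oc1ccccc1`. The boat path leads to `[CH2:1]=[CH:7][C@@H:8](C)[C@@H:4]([CH:3]=[O:6])Oc1ccccc1`. I compare the two drawings. They differ in the configuration at C8 and agree at C4.

What should the ring shape do? From the structures alone, a trans methyl group on C8 should cost the chair little. The forecaster thought that the cis phenoxy group on C4 would be the one factor against the chair. It reasoned that a boat would relieve that somewhat. The forecaster argued that the boat would still suffer from eclipsing and from a flagpole contact between the ring ends. The forecaster expected that the chair would stay the lower transition state. The forecaster reasoned that the phenoxy group would narrow the margin of the chair to a figure it could name.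

Now the energies. Energies are given in electronic energy at ωB97M-V/def2-TZVP//B3LYP-D3(BJ)/def2-SVP in the gas phase and a barrier is counted from the reactant at its lowest located minimum, unless something else is named. The blind forecast that the chair path would have the lower barrier holds: the barrier in electronic energy above the reactant at its lowest located minimum at ωB97M-V/def2-TZVP//B3LYP-D3(BJ)/def2-SVP in the gas phase on the boat path, 35.4 kcal/mol, is higher than that on the chair path, 31.9 kcal/mol. On the size of the gap, the blind forecast of 3.5 kcal/mol for the gap by which the chair path would lie below the other, both barriers taken in electronic energy above the reactant at its lowest located minimum at ωB97M-V/def2-TZVP//B3LYP-D3(BJ)/def2-SVP in the gas phase, came out exactly right, which counts as a hit.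

I turn to the geometry of each saddle point. I want to know how far each bond has come. Bond orders are Wiberg bond orders in the IAO basis and charges are IAO charges, at B3LYP-D3(BJ)/def2-SVP. I take the chair now. Its saddle point shows lengths of 2.44 Å for C4-C8 and 2.07 Å for O6-C1 at the chair transition state. At the chair transition state, C4-C8 is less advanced than O6-C1. Now the boat. Its saddle point shows lengths of 2.47 Å for C4-C8 and 2.16 Å for O6-C1 at the boat transition state. At the boat transition state, C4-C8 is less advanced than O6-C1. Where does each saddle point lie along its path? The transition state is central in both paths. What about the charges on the atoms of the two bonds that form and break? The two paths are about the same in the charge on C4, the charge on O6, the charge on C1 and the charge on C8, all at the transition state. I set the breaking bond of one path beside that of the other. O6-C1 at the chair transition state, 2.07 Å, is shorter than that bond at the boat transition state, 2.16 Å.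

Now I weigh the two paths against each other. The chair path is favoured over the boat path, of the paths computed, and the barrier in electronic energy above the reactant at its lowest located minimum at ωB97M-V/def2-TZVP//B3LYP-D3(BJ)/def2-SVP in the gas phase of the boat path lies 3.5 kcal/mol above that of the chair path. Where do the products end up? The chair path has a reaction energy on the chair path of -19.5 kcal/mol in electronic energy between the reactant and the product, each at its lowest located minimum at ωB97M-V/def2-TZVP//B3LYP-D3(BJ)/def2-SVP in the gas phase. The boat path has a reaction energy on the boat path of -18.5 kcal/mol in electronic energy between the reactant and the product, each at its lowest located minimum at ωB97M-V/def2-TZVP//B3LYP-D3(BJ)/def2-SVP in the gas phase. One more pair of barriers remains. The barrier in electronic energy above the reactant at its lowest located minimum at B3LYP-D3(BJ)/def2-SVP in the gas phase on the boat path, 27.7 kcal/mol, is higher than that on the chair path, 25.0 kcal/mol. Does the O6-C1 distance at the transition state go along with the barrier here? In this pair the lower barrier in electronic energy above the reactant at its lowest located minimum at ωB97M-V/def2-TZVP//B3LYP-D3(BJ)/def2-SVP in the gas phase goes with the shorter O6-C1 distance at the transition state.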